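The reactant `C1CCC(/[CH:2]=[CH:9]/[CH2:1][SiH3:7])C1` carries a cyclopentyl group on C2 and a silyl group, Si7, on C1, with C9 between these two carbons; the product is `C1CCC([C@@H:2]([SiH3:7])[CH:9]=[CH2:1])C1`. As drawn, from left to right, this step is a 1,3-silyl shift of an allylsilane.

What does each atom of the chain bear in the reactant? C2 holds the cyclopentyl group and one hydrogen, and a double bond joins it to C9. C9 bears one hydrogen and stands between C2 and C1. C1 is a methylene carbon, and its remaining bond goes to Si7. Si7 bears three hydrogens, and C1 is its only carbon partner. The double bond is drawn trans: the cyclopentyl group on C2 and the silylmethyl group on C9 lie on opposite sides of it.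

What about the ring? It holds five carbons, all joined by single bonds. None of its bonds is among those that change.

Which bonds change, and between which atoms? The Si7-C1 bond breaks, and the new Si7-C2 bond forms. The C1-C9 bond rises to a double bond. The C9-C2 bond drops to a single bond. No atom enters or leaves, so reactant and product are isomers.

What is new in the product? C2 now bears Si7, the cyclopentyl group, one hydrogen and C9. These are four different groups, and the drawn structure gives this stereocentre a defined configuration. C1 is now the methylene end of a terminal vinyl group.

The geometries come from B3LYP-D3(BJ)/def2-SVP; the barriers, electronic energies in the gas phase, count from the reactant at its lowest located minimum. From B3LYP/def2-SVP to B3LYP-D3(BJ)/def2-SVP this step's barrier goes from 52.8 kcal/mol to 51.0 kcal/mol: by -1.8 kcal/mol. Among the 138 steps of its class computed alike the median move is -1.6 kcal/mol; between -2.6 kcal/mol and -0.4 kcal/mol lie eight of ten: this step lies inside that span. The barrier at B3LYP/def2-SVP with the class's median added came within 1.2 kcal/mol of the barrier at B3LYP-D3(BJ)/def2-SVP in eight of ten or more of these steps: allow for as much on a next step of the class. For this step the sum is 51.2 kcal/mol and the barrier at B3LYP-D3(BJ)/def2-SVP 51.0 kcal/mol: 0.2 kcal/mol apart, within the allowance; without the median added the miss is 1.8 kcal/mol; this step is itself among the 138 steps counted.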